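The forecaster thought at once of a ring closure in a single step, with no intermediate. I follow that thought before I look at anything computed.

The structures come ahead of that. Partner A is `[CH2-:1][N+:2]#[C:6]c1ccc(OC)cc1`, which bears C1, N2 and C6, and partner B is `[CH2:9]=[CH:4]C=O`, which bears C4 and C9. I write the whole change as `COc1ccc([C:6]#[N+:2][CH2-:1])cc1.O=C[CH:4]=[CH2:9]>>COc1ccc([C:6]2=[N:2][CH2:1][C@H:4](C=O)[CH2:9]2)cc1`. Two bonds form. C6-C9 forms. C1-C4 forms. C4 carries the formyl group. C9 is the terminal methylene carbon of the alkene. C6 carries the methoxyphenyl ring. The ring drawn in the product has five members.

Now the forecaster's reasoning, kept short. The forecaster reasoned that the ylide would be a strong donor, and that the methoxyphenyl group should push still more electron density into it. It reasoned that the main interaction would be donation from the filled orbital of the ylide into the empty orbital of the enal. That pairing should keep the barrier low. The forecaster judged this orientation to be the less favourable of the two possible ones, so it expected a barrier somewhat above the best case. The forecaster expected the relaxed form of the enal to cost nothing extra. The forecaster argued that so reactive a dipole and so much released energy should put the transition state early, and that both new bonds should still be long there. It expected the contact at the terminal methylene carbon to be the tighter one, and it expected the contact next to the formyl group to stay the longer one.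

That is the forecast. I turn to the optimised saddle point, which has the formyl group turned s-trans to the reacting double bond beside it, and I take the geometry bond by bond.

I start at the aryl-bearing carbon. The saddle point has C6-C9 at 2.38 Å at the transition state. On this distance, the forecast of 2.25 Å for C6-C9 is 0.13 Å shorter than the calculated value and counts as a hit.

Next the contact at the formyl-bearing carbon. Here the optimised structure shows C1-C4 at 2.76 Å. The forecast of 2.40 Å for C1-C4 is 0.36 Å shorter than the calculated value.

For scale I note where both bonds end up. The path closes with C6-C9 at 1.52 Å at the product end of the path and C1-C4 at 1.56 Å.

The mode comes next. The saddle point carries a single imaginary frequency of 157i cm-1.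

Lengths are one measure. I also want bond orders, and I need a convention for them: bond orders are Wiberg bond orders in the IAO basis and charges are IAO charges, at B3LYP-D3(BJ)/def2-SVP. With that fixed, C6-C9 has covered 20% of the way to its product bond order at the transition state. Likewise, C1-C4 has covered 11% of the way to its product bond order. Over both, the two forming bonds have made 15% of their change in bond order on average. Where does that place the saddle point along the path? The blind forecast that the transition state would be early holds: the transition state is early.

I check the direction of charge flow. In the calculation, partner A has given up 0.21 e of charge at the transition state. The frontier orbitals belong beside it: the gap from the HOMO of partner A to the LUMO of partner B at B3LYP-D3(BJ)/def2-SVP, 3.3 eV, is smaller than the gap from the HOMO of partner B to the LUMO of partner A at B3LYP-D3(BJ)/def2-SVP, 5.9 eV.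

Now energies. A convention once more: energies are given in electronic energy with zero-point energy at ωB97M-V/def2-TZVP//B3LYP-D3(BJ)/def2-SVP in the gas phase, unless something else is named, and a barrier is counted from the separated molecules.

I split the climb into its parts. Bending the partners has a price, and the electronic distortion energy of partner B at B3LYP-D3(BJ)/def2-SVP in the gas phase, 2.3 kcal/mol, is smaller than that of partner A, 5.5 kcal/mol. Against that stands an electronic interaction energy of -12.9 kcal/mol between the two distorted partners at the transition state at B3LYP-D3(BJ)/def2-SVP in the gas phase.

The medium is a quick check. As for acetonitrile, going from the gas phase to the SMD (solvation model based on density) continuum model of acetonitrile at B3LYP-D3(BJ)/def2-SVP, in electronic energy, moves the barrier, counted from the separated molecules, by 0.2 kcal/mol, which counts as about the same.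

The overall change is a -70.8 kcal/mol reaction energy in electronic energy with zero-point energy between the separate, relaxed molecules of the two sides at ωB97M-V/def2-TZVP//B3LYP-D3(BJ)/def2-SVP in the gas phase.

What remains is the barrier itself. The computed result is a -0.2 kcal/mol barrier in electronic energy with zero-point energy above the separated molecules at ωB97M-V/def2-TZVP//B3LYP-D3(BJ)/def2-SVP in the gas phase. Set against this value, the blind forecast of 8.0 kcal/mol for the barrier in electronic energy with zero-point energy above the separated molecules at ωB97M-V/def2-TZVP//B3LYP-D3(BJ)/def2-SVP in the gas phase lies 8.2 kcal/mol over the calculated value.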